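Could you walk me through what happens when these two molecules meet, `C[C:5](C)=[O+:2][O-:6].c1coc(C[NH2:8])c1>>C[C:5](C)([O:2][OH:6])[NH:8]Cc1ccco1`?

Let us begin with the frontier orbitals, once the molecules have names: partner A is `C[C:5](C)=[O+:2][O-:6]`, which bears O2, C5 and O6, and partner B is `[NH2:8]Cc1ccco1`, which bears N8 and H8. The calculation places the HOMO of partner A at -6.0 eV at B3LYP-D3(BJ)/def2-SVP and the LUMO of partner A at -1.6 eV at B3LYP-D3(BJ)/def2-SVP. Next come the HOMO of partner B at -6.1 eV at B3LYP-D3(BJ)/def2-SVP and the LUMO of partner B at 0.3 eV at B3LYP-D3(BJ)/def2-SVP. Which pairing of a filled and an empty orbital lies closer? The gap from the HOMO of partner A to the LUMO of partner B at B3LYP-D3(BJ)/def2-SVP, 6.3 eV, is larger than the gap from the HOMO of partner B to the LUMO of partner A at B3LYP-D3(BJ)/def2-SVP, 4.5 eV.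

Now read the drawing. The step drawn here, read from left to right, is an addition of an N-H bond across a carbonyl oxide. In partner A, C5 carries two methyl groups and is double-bonded to O2, which bears a positive formal charge, and O2 is joined to O6, which bears a negative one. In partner B, N8 carries two hydrogens, one of them H8, and a methylene group that leads to a furan ring. C5-N8 and O6-H8 form, N8-H8 breaks, and C5-O2 drops to a single bond.

For what follows, the charges are IAO charges and the bond orders are of Wiberg's kind, in the IAO basis, at B3LYP-D3(BJ)/def2-SVP. Does the nitrogen reach C5 while H8 is still on N8? How far has each bond come at the saddle point? Which partner gives electrons, and what does each pay in distortion?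

The saddle point, with a single imaginary frequency of 216i cm-1, has 2.10 Å for C5-N8 and 1.85 Å for O6-H8 and 1.05 Å for N8-H8 at the transition state. C5-N8 has covered 32% of the way to its product bond order. O6-H8 has covered 6% of the way to its product bond order, and N8-H8 has covered 7% of the way to its product bond order. Along the path O6-H8 lags behind C5-N8, and along the path O6-H8 and N8-H8 change together. Does the path break into separate stages? The path runs in one stage. The transition state is early, and on average the three forming and breaking bonds stand at 15% of their change in bond order at the transition state.

Which way has charge moved by then? Partner B has given up 0.19 e of charge at the transition state, and partner A has taken up 0.19 e of charge at the transition state.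

For the energies, unless something else is named, an energy here is an electronic energy at M06-2X/def2-TZVP on geometries from B3LYP-D3(BJ)/def2-SVP in the gas phase and a barrier is counted from the separated molecules. What does bending each partner cost? The electronic distortion energy of partner A at B3LYP-D3(BJ)/def2-SVP in the gas phase, 13.4 kcal/mol, is larger than that of partner B, 3.9 kcal/mol. Against that stands an electronic interaction energy of -24.9 kcal/mol between the two distorted partners at the transition state at B3LYP-D3(BJ)/def2-SVP in the gas phase.

How high is the barrier? The calculation arrives at a -3.4 kcal/mol barrier at M06-2X/def2-TZVP//B3LYP-D3(BJ)/def2-SVP in the gas phase, in electronic energy, above the separated molecules. Beside it stands a 4.7 kcal/mol barrier at M06-2X/def2-TZVP//B3LYP-D3(BJ)/def2-SVP in the gas phase, in electronic energy, above the complex of the two partners. Counted from the separated molecules this barrier is negative: the two first bind to a complex 8.1 kcal/mol below them, and the saddle point still lies below where they started.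

Where does the step end? It ends at `CC(C)(NCc1ccco1)OO`, with a reaction energy of -45.6 kcal/mol at M06-2X/def2-TZVP//B3LYP-D3(BJ)/def2-SVP in the gas phase, in electronic energy, between the separate, relaxed molecules of the two sides.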